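`CO[C:7]1=[CH:3][C@H:9](c2ccncc2)[C:2]1=O`

Which bonds does this step change, and what stands at its reacting atoms on each side?

A methoxy group sits on C7, a carbonyl oxygen on C2 and a pyridyl group on C9 in `CO[C:7]1=[CH:3][C@H:9](c2ccncc2)[C:2]1=O>>CO[C:7](/[CH:3]=[CH:9]/c1ccncc1)=[C:2]=O`. As drawn, from left to right, this step is an electrocyclic ring opening of a cyclobutenone to a vinylketene.

The molecule on the left is a four-membered ring of carbon atoms, with one ketone and one double bond in the ring. In it, C2 is bonded to C7 and C9, C7 is double-bonded to C3, and C3 is singly bonded to C9. C3 and C9 each carry one hydrogen. C9 is a stereocentre as drawn, and the pyridyl group is attached to it through the ring carbon opposite the pyridine nitrogen. The molecule on the right is an open chain. Its ketene unit has C2 double-bonded to both the oxygen and C7, and C7 bears the methoxy group and is singly bonded to C3. C3 and C9 form an alkene, with C7 and the pyridyl group trans across it. C2-C9 breaks, and no bond forms between atoms that were unconnected on the left. C2-C7 rises to a double bond, C3-C9 rises to a double bond, and C7-C3 drops to a single bond. C9 is an alkene carbon on the right and no longer a stereocentre.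

The geometries come from B3LYP-D3(BJ)/def2-SVP and stay the same at both levels; reaction energies are differences between the minima at the two ends of the path; the comparison is of electronic energies in the gas phase. This step's reaction energy reads 6.6 kcal/mol at B3LYP-D3(BJ)/def2-SVP and 4.4 kcal/mol at B3LYP-D3(BJ)/def2-TZVP; that is a shift of -2.2 kcal/mol. Within the class, over 127 counted steps, the median shift is -1.7 kcal/mol, with eight of ten between -2.2 kcal/mol and -1.0 kcal/mol; this step, one of those counted, lies at the lower end of that span. As to a further step of the class, take 1.7 kcal/mol off its reaction energy at B3LYP-D3(BJ)/def2-SVP to estimate the one at B3LYP-D3(BJ)/def2-TZVP, give or take 0.7 kcal/mol (how far that span reaches from its median); what the margin covers is the shift's spread among the counted steps, not the error of either level. This step by the rule: 6.6 kcal/mol less 1.7 kcal/mol comes to 4.9 kcal/mol, where B3LYP-D3(BJ)/def2-TZVP gives 4.4 kcal/mol; the two values lie 0.5 kcal/mol apart, inside the margin.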